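I start with the reaction as drawn, `C/[CH:9]=[CH:4]/N.C[CH:3](C)[CH:5]=O>>C[CH:9]([CH:5]=O)[CH:4](N)[CH:3](C)C`. C4 carries the amino group and C9 carries a methyl group, and these two carbons share the double bond. C3 carries two methyl groups. C5 is the aldehyde carbon, and it hangs on C3.

Now I read the change. C3-C5 breaks. C3-C4 forms, and C5-C9 forms. C4-C9 drops to a single bond. So the aldehyde is cut in two, and its two pieces land on the two carbons of the double bond. I check the product. C4 holds the amino group, C3 and C9. C9 holds its methyl group and C5. Good.

At the saddle point the reacting atoms form a ring of four atoms. The saddle point and the minima on both sides were optimised at B3LYP-D3(BJ)/def2-SVP. Every other level is a single point on those geometries. Two questions are open. How high is the barrier at the geometry's own level? What do the other levels give for this same saddle point?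

I fix the convention now: energies are given in electronic energy at B3LYP-D3(BJ)/def2-SVP in the gas phase, unless something else is named, and a barrier is counted from the separated molecules. For this step the calculation gives a barrier of 49.4 kcal/mol in electronic energy above the separated molecules at B3LYP-D3(BJ)/def2-SVP in the gas phase.

I take the other levels one functional after another. The first one has a barrier of 58.2 kcal/mol in electronic energy above the separated molecules at B3LYP/def2-SVP//B3LYP-D3(BJ)/def2-SVP in the gas phase. Next comes a barrier of 55.2 kcal/mol in electronic energy above the separated molecules at M06-2X/def2-TZVP//B3LYP-D3(BJ)/def2-SVP in the gas phase. Then comes a barrier of 55.8 kcal/mol in electronic energy above the separated molecules at ωB97M-V/def2-TZVP//B3LYP-D3(BJ)/def2-SVP in the gas phase.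

Now the shifts, in the same order. In electronic energy in the gas phase, the change from B3LYP-D3(BJ)/def2-SVP to B3LYP/def2-SVP//B3LYP-D3(BJ)/def2-SVP raises the barrier, counted from the separated molecules, by 8.7 kcal/mol. Next, in electronic energy in the gas phase, the change from B3LYP-D3(BJ)/def2-SVP to M06-2X/def2-TZVP//B3LYP-D3(BJ)/def2-SVP raises the barrier, counted from the separated molecules, by 5.8 kcal/mol. And for the remaining level, in electronic energy in the gas phase, the change from B3LYP-D3(BJ)/def2-SVP to ωB97M-V/def2-TZVP//B3LYP-D3(BJ)/def2-SVP raises the barrier, counted from the separated molecules, by 6.3 kcal/mol.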